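Look at the reaction as drawn, `Fc1cccc([C@@H:2]([C:7]#[CH:4])[O:6][CH:1]=[CH2:8])c1>>Fc1cccc([CH:2]=[C:7]=[CH:4][CH2:8][CH:1]=[O:6])c1`, and name the bonds that have to be made and broken: C8-C4 has to be made, and O6-C2 has to be broken. The step drawn here, read from left to right, is a propargyl Claisen-type [3,3]-sigmatropic rearrangement to an allene.

What is the reactant? Its centre is C2, the one stereocentre drawn, a carbon that bears one hydrogen, a phenyl ring with a fluorine meta to C2, the alkyne carbon C7 and the ether oxygen O6. The alkyne is terminal: C7 is triple-bonded to C4, and C4 carries one hydrogen. Beyond O6 comes a vinyl group: O6 is bonded to C1, C1 bears one hydrogen and is double-bonded to C8, and C8 is a methylene end. Read along the molecule and you find six atoms in an open chain, C4, C7, C2, O6, C1 and C8, with C4 and C8 as its two ends.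

Which bonds change besides those two? Four more, all along that chain. C1-O6 rises to a double bond, and C8-C1 drops to a single bond. C2-C7 rises to a double bond, and C7-C4 drops from a triple to a double bond. At the saddle point the reacting atoms form a ring of six atoms.

What is new in the product? C8 is now a methylene between C4 and the aldehyde carbon C1, and C2, C7 and C4 make up the allene. No hydrogen has changed its atom, the fluorinated ring takes part in no bond change, and the product is drawn with no stereocentre.

Both barriers are electronic energies in the gas phase, counted from the reactant at its lowest located minimum, on geometries from B3LYP-D3(BJ)/def2-SVP. -1.2 kcal/mol: by so much this step's barrier moves from B3LYP/def2-SVP, 25.2 kcal/mol, to B3LYP-D3(BJ)/def2-SVP, 24.0 kcal/mol. The class's own record, 112 steps computed alike: a median move of -2.3 kcal/mol, eight of ten from -3.9 kcal/mol to -1.1 kcal/mol: this step lies inside that span. Add the class's median to a barrier at B3LYP/def2-SVP: in eight of ten or more of these steps the sum lay within 1.6 kcal/mol of the barrier at B3LYP-D3(BJ)/def2-SVP; on a next step of the class allow for as much. On this step itself 25.2 kcal/mol with the median added gives 22.9 kcal/mol, 1.1 kcal/mol from the 24.0 kcal/mol at B3LYP-D3(BJ)/def2-SVP: within that allowance.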